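The ylide `C/[N+:7]([CH2-:5])=[CH:9]/[C:6](C)=O` has two carbon ends on N7: C5 is a bare methylene end, and C9 carries the acetyl group, whose carbonyl carbon is C6. The alkyne `c1coc(C[C:1]#[CH:2])n1` has a bare terminal carbon, C2, and an internal carbon, C1, that bears the oxazolylmethyl arm. Two bonds must form between these molecules, and the ends can pair up in two ways. On the substituted carbon at unsubstituted carbon path, drawn as `C/[N+:7]([CH2-:5])=[CH:9]/[C:6](C)=O.c1coc(C[C:1]#[CH:2])n1>>C[N:7]1[CH2:5][C:1](Cc2ncco2)=[CH:2][C@@H:9]1[C:6](C)=O`, C9-C2 and C5-C1 form and give `CC(=O)[C@H]1C=C(Cc2ncco2)CN1C`. On the substituted carbon at substituted carbon path, drawn as `C/[N+:7]([CH2-:5])=[CH:9]/[C:6](C)=O.c1coc(C[C:1]#[CH:2])n1>>C[N:7]1[CH2:5][CH:2]=[C:1](Cc2ncco2)[C@@H:9]1[C:6](C)=O`, C9-C1 and C5-C2 form and give `CC(=O)[C@H]1C(Cc2ncco2)=CCN1C`. Each product holds a five-membered ring with one nitrogen, and the arm-bearing carbon sits next to the methylene carbon in one product and next to the acetyl-bearing carbon in the other.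

The forecaster reasoned that the acetyl group on C9 would pull electron density toward itself and, probably mistakenly, that the nucleophilic character of the ylide would gather on C5; in such an ylide it usually lies more on the enolate-like C9. From the structures the forecaster expected the weakly donating arm on C1 to leave C2 slightly the more accepting alkyne carbon, which is probably backwards, since a donor on C1 tends to make C2 the more electron-rich one. The forecaster reasoned that the strongest forming bond should join C5 to C2. That pairing would set C9 against C1 and would bring the acetyl group close to the oxazolylmethyl arm, and the forecaster thought that the s-cis shape would make this contact worse. The other pairing would set C9 against the bare C2 and leave only a methylene end facing the arm. The forecaster judged that the electronic bias from a simple alkyl arm would be small. The forecaster expected that the two barriers would lie close, and it expected that relief from the contact would tip the balance toward the substituted carbon at unsubstituted carbon path.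

Here the level is ωB97M-V/def2-TZVP//B3LYP-D3(BJ)/def2-SVP in the gas phase, energies are told in electronic energy and a barrier is measured from the separated molecules, save where something else is named. On the two barriers: the blind forecast that the substituted carbon at unsubstituted carbon path would have the lower barrier does not hold: the barrier in electronic energy above the separated molecules at ωB97M-V/def2-TZVP//B3LYP-D3(BJ)/def2-SVP in the gas phase on the substituted carbon at substituted carbon path, 3.1 kcal/mol, is lower than that on the substituted carbon at unsubstituted carbon path, 4.6 kcal/mol. The blind forecast of 1.5 kcal/mol for the gap by which the substituted carbon at unsubstituted carbon path would lie below the other, both barriers taken in electronic energy above the separated molecules at ωB97M-V/def2-TZVP//B3LYP-D3(BJ)/def2-SVP in the gas phase, came out 3.0 kcal/mol too large. The substituted carbon at substituted carbon path is favoured over the substituted carbon at unsubstituted carbon path, of the paths computed: the barrier in electronic energy above the separated molecules at ωB97M-V/def2-TZVP//B3LYP-D3(BJ)/def2-SVP in the gas phase of the substituted carbon at substituted carbon path lies 1.5 kcal/mol below that of the substituted carbon at unsubstituted carbon path.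

In both transition states the acetyl carbonyl group is s-cis to the reacting N7-C9 double bond. The charges are IAO charges and the bond orders are of Wiberg's kind, in the IAO basis, at B3LYP-D3(BJ)/def2-SVP. At the saddle point joining C5 to C1, C5-C1 at the transition state of the substituted carbon at unsubstituted carbon path, 2.27 Å, is shorter than C9-C2, 2.50 Å. At the saddle point joining C5 to C2, C5-C2 at the transition state of the substituted carbon at substituted carbon path, 2.25 Å, is shorter than C9-C1, 2.56 Å. The transition state is early in both paths. The alkyne carbons of the first saddle point carry a charge of -0.23 e on C2 at the transition state of the substituted carbon at unsubstituted carbon path and a charge of -0.07 e on C1. Those of the second saddle point carry a charge of -0.24 e on C2 at the transition state of the substituted carbon at substituted carbon path and a charge of -0.05 e on C1. On the ylide side, the two paths are about the same in the charge on C9 and the charge on C5, all at the transition state.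

Attention now passes to the two ring products. The reaction energy in electronic energy between the separate, relaxed molecules of the two sides at ωB97M-V/def2-TZVP//B3LYP-D3(BJ)/def2-SVP in the gas phase on the substituted carbon at unsubstituted carbon path, -73.2 kcal/mol, and that on the substituted carbon at substituted carbon path, -73.8 kcal/mol, are about the same. The geometry's own functional gives a second view of the barriers: the barrier in electronic energy above the separated molecules at B3LYP-D3(BJ)/def2-SVP in the gas phase on the substituted carbon at unsubstituted carbon path, 0.7 kcal/mol, is higher than that on the substituted carbon at substituted carbon path, -1.5 kcal/mol.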